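Two bonds have to be made in `C=CC[N:9]=[N+:1]=[N-:6].C[C:7]#[C:8]Br>>C=CC[n:9]1[n:1][n:6][c:8](Br)[c:7]1C`: N9-C7 and N6-C8. N9-N1, N1-N6 and C7-C8 stay in place, each with a change of bond order. The step drawn here, read from left to right, is a 1,3-dipolar cycloaddition of an azide to an alkyne.

What does the azide bring? In `C=CC[N:9]=[N+:1]=[N-:6]` the three nitrogens form an open chain, N9, N1, N6, joined by two double bonds as drawn. N1, in the middle, carries a formal positive charge, and N6, at the free end, carries a formal negative charge. N9 is the nitrogen bonded to carbon: it holds the methylene end of an allyl group, whose carbon-carbon double bond lies outside the reacting atoms and is drawn the same on both sides of the arrow.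

What does the alkyne bring? In `C[C:7]#[C:8]Br` the triple bond joins C7 and C8, and its two ends differ. C7 bears a methyl group and C8 bears a bromine atom.

Which nitrogen meets which carbon? As drawn, N9, the nitrogen with the allyl group, bonds to C7, the carbon with the methyl group. N6, the free end of the chain, bonds to C8, the carbon with the bromine. N1 gains no new partner.

What is new in the product? In `C=CC[n:9]1[n:1][n:6][c:8](Br)[c:7]1C` the two new bonds close a five-membered triazole ring of three nitrogens and two carbons. N9 now bears three ring-and-chain neighbours: N1, C7 and the allyl group.

Barriers from the separated molecules, in electronic energy, in the gas phase, on geometries optimised at B3LYP-D3(BJ)/def2-SVP.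

Between B3LYP-D3(BJ)/def2-SVP and ωB97M-V/def2-TZVP this step's barrier moves by +5.5 kcal/mol: from 15.1 kcal/mol to 20.6 kcal/mol. Its class, 131 steps computed alike, has a median of +5.8 kcal/mol for that change, with eight of ten from +5.1 kcal/mol to +6.7 kcal/mol: this step lies inside that span. What to allow for on a next step of this class computed alike: 0.9 kcal/mol around the barrier at B3LYP-D3(BJ)/def2-SVP with the class's median added, as in eight of ten or more of these steps. On this step itself 15.1 kcal/mol with the median added gives 20.9 kcal/mol, 0.3 kcal/mol from the 20.6 kcal/mol at ωB97M-V/def2-TZVP: within that allowance; without the median added the miss is 5.5 kcal/mol; this step is itself among the 131 steps counted.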